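Notes to self on the formyl shift in `N/[N:5]=[C:7]1\N[CH:4]1[CH:9]=O`, which goes to `N[N:5]([CH:9]=O)[C:7]1=[CH:4]N1`. What the forecaster could see: the two drawn structures, the list of changing bonds, the level and the medium. What it could not see: any energy, any length, any bond order of the saddle point.

Reading the drawings. The reactant has a three-membered ring built from C4, C7 and a nitrogen. C4 carries the formyl carbon C9, and C7 is doubly bound to the exocyclic N5, which bears an amino group. In the product the formyl group sits on N5. C4-C9 breaks and C9-N5 forms. C4-C7 rises to a double bond, and C7-N5 drops to a single bond. The reacting atoms C4, C7, N5 and C9 form a ring of four atoms at the transition state.

Now the forecast. The forecaster pictured the formyl carbon sliding across the frame of C4, C7 and N5 while bound to both ends. The forecaster reasoned that a four-centred arrangement with two partial bonds on the migrating carbon should be intrinsically difficult. The forecaster judged the product ring with its internal double bond to be unfavourable, and it reasoned that the new amide-type linkage would not pay this back. The forecaster concluded that the step should cost energy overall. From there it reasoned that the saddle point should look like the product, that the breaking bond would be stretched beyond a normal single bond, and that the forming bond would already be rather short. The barrier was expected to be high.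

On to the calculation, geometry before energy. For reference, the optimised end points have C4-C9 measuring 1.50 Å at the reactant end of the path and C9-N5 measuring 1.39 Å at the product end of the path. At the saddle point the new bond comes out as C9-N5 measuring 1.77 Å at the transition state. On that length, the forecast of 1.90 Å for C9-N5 was 0.13 Å too long, which counts as a hit. The bond to the ring carbon shows up as C4-C9 measuring 2.12 Å. The forecast of 2.05 Å for C4-C9 was 0.07 Å too short, which counts as a hit. The structure has a single imaginary frequency of 479i cm-1; within that mode, C9-N5 makes up 48% of the stretching of the two forming and breaking bonds in the imaginary mode and C4-C9 makes up 52% of the stretching of the two forming and breaking bonds in the imaginary mode. Along the path, the path runs in one stage.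

How far along are the bonds? A convention to fix beforehand: bond orders are Wiberg bond orders in the IAO basis and charges are IAO charges, at B3LYP-D3(BJ)/def2-SVP. The two bonds of the migrating carbon carry a bond order of 0.53 for C9-N5 at the transition state and a bond order of 0.39 for C4-C9. The frame underneath has a bond order of 1.16 for C4-C7 and a bond order of 1.33 for C7-N5. In terms of progress, C9-N5 has covered 47% of the way to its product bond order, and C4-C9 has covered 62% of the way to its product bond order. Averaged, the two forming and breaking bonds have made 55% of their change in bond order on average. As for where the saddle point lies, the blind forecast that the transition state would be late does not hold: the saddle point is central.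

Charges, each beside its reactant value. C4 goes with -0.10 e on C4 at the reactant end of the path and -0.27 e on C4 at the transition state. For the formyl carbon I note 0.25 e on C9 at the reactant end of the path and 0.28 e on C9 at the transition state.

Finally the energies. Convention for these: the level is ωB97M-V/def2-TZVP//B3LYP-D3(BJ)/def2-SVP in the gas phase and the energies are given in electronic energy, unless something else is named; a barrier is counted from the minimum at the reactant end of the path. The two ends of the path are separated by a 28.6 kcal/mol reaction energy in electronic energy between the minima at the two ends of the path at ωB97M-V/def2-TZVP//B3LYP-D3(BJ)/def2-SVP in the gas phase. The climb to the saddle point comes out as a barrier of 72.9 kcal/mol in electronic energy above the minimum at the reactant end of the path at ωB97M-V/def2-TZVP//B3LYP-D3(BJ)/def2-SVP in the gas phase. Set against this number, the blind forecast of 42.0 kcal/mol for the barrier in electronic energy above the minimum at the reactant end of the path at ωB97M-V/def2-TZVP//B3LYP-D3(BJ)/def2-SVP in the gas phase was 30.9 kcal/mol too low.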